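I start with what the forecaster could see: the structures, the bonds that change, the level and the medium. It had no number from the calculation. I take the same seat and read the drawing. Here is the reaction: `[CH2:9]=[NH+:8][CH2-:1].Cc1ccc(C[C:5]#[CH:6])cc1>>Cc1ccc(C[C:5]2=[CH:6][CH2:9][NH:8][CH2:1]2)cc1`. As drawn, from left to right, this step is a 1,3-dipolar cycloaddition of an azomethine ylide to an alkyne. Partner A is `[CH2:9]=[NH+:8][CH2-:1]`, which bears C1, N8 and C9, and partner B is `[CH:6]#[C:5]Cc1ccc(C)cc1`, which bears C5 and C6.

I read the labels one by one. In partner A, N8 stands in the middle, with C1 on one side and C9 on the other. N8 carries a formal positive charge. C1 carries a formal negative charge. C9 is joined to N8 by a double bond. In partner B, C5 and C6 share the triple bond. C6 is the terminal carbon and carries a hydrogen. C5 carries a methylene group, and that methylene leads to a benzene ring with a methyl group para to it. Two bonds form: C9-C6 and C1-C5. C9-N8 drops to a single bond. The product has a ring of five atoms: C1, N8, C9, C6 and C5. A double bond remains between C5 and C6. That is everything the drawing gives me. It holds no height and no distance, so now I follow the forecaster's reasoning.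

The forecaster reasoned that partner A, with no substituents, was highly reactive. The forecaster judged both ends of partner A to be equally nucleophilic. The forecaster thought the group on C5 was too weak a donor to activate the triple bond. The barrier should come from the intrinsic reactivity of partner A. A partner that reactive should also give an early transition state, with both forming bonds still long. The forecaster guessed a figure for the free-energy barrier above the complex. The forecaster reasoned that terminal, unsubstituted C6 should be the more accessible carbon. C9-C6 should therefore be the shorter of the two forming bonds. C1-C5 should be the longer one, at the carbon with the side group. The forecaster guessed a length for each.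

That settles the forecast. I turn to the calculation and begin at the saddle point. The transition state has a single imaginary frequency of 311i cm-1. The path has a single stage. In that motion, C9-C6 makes up 48% of the stretching of the two forming bonds in the imaginary mode, and C1-C5 makes up 52% of the stretching of the two forming bonds in the imaginary mode.

Now the distances, one bond at a time. The optimised structure has C9-C6 at 2.52 Å at the transition state. The forecast of 2.22 Å for C9-C6 is 0.30 Å shorter than the calculated value. Its partner bond comes next. The computed geometry places C1-C5 at 2.49 Å. The forecast of 2.32 Å for C1-C5 is 0.17 Å shorter than the calculated value. I set the two side by side. C9-C6 at the transition state, 2.52 Å, and C1-C5, 2.49 Å, are about the same. The closed ring gives me the reference points, with C9-C6 at 1.51 Å at the product end of the path and C1-C5 at 1.52 Å.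

Distances alone leave me short of a measure. Charges are IAO charges and bond orders are Wiberg bond orders in the IAO basis, at B3LYP-D3(BJ)/def2-SVP. The new bonds carry a C9-C6 bond order of 0.21 at the transition state and a C1-C5 bond order of 0.20. The two carbon-nitrogen bonds of partner A carry a C9-N8 bond order of 1.36 and an N8-C1 bond order of 1.36. The triple bond of partner B carries a C6-C5 bond order of 2.65. I put these on a scale from start to finish. C9-C6 stands at 21% of its change in bond order, and C1-C5 stands at 20% of its change in bond order. The two forming bonds have made 20% of their change in bond order on average. C9-C6 and C1-C5 are about equally far along at the transition state. Where on the path does this saddle point stand? The blind forecast that the transition state would be early holds: this is an early transition state.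

Where does the charge go? Partner A has given up 0.12 e of charge at the transition state, and partner B has taken up 0.12 e of charge at the transition state. I check it atom by atom. C1 carries a charge of -0.40 e on C1 at the reactant end of the path, then a charge of -0.31 e on C1 at the transition state. C9 carries a charge of -0.37 e on C9 at the reactant end of the path, then a charge of -0.31 e on C9 at the transition state. On the other partner, C6 carries a charge of -0.24 e on C6 at the reactant end of the path, then a charge of -0.27 e on C6 at the transition state. C5 carries a charge of -0.02 e on C5 at the reactant end of the path, then a charge of -0.06 e on C5 at the transition state.

Now I need energies. The level is ωB97M-V/def2-TZVP//B3LYP-D3(BJ)/def2-SVP in the gas phase, the energies are given in free energy (low modes after Grimme, 1 M) and a barrier is counted from the complex of the two partners, unless something else is named. I take the end of the path before its top. The ring closure comes with a reaction energy of -73.1 kcal/mol at ωB97M-V/def2-TZVP//B3LYP-D3(BJ)/def2-SVP in the gas phase, in free energy (low modes after Grimme, 1 M), between the minima at the two ends of the path.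

One question remains: how high is the climb? The calculation lands on a 9.7 kcal/mol barrier at ωB97M-V/def2-TZVP//B3LYP-D3(BJ)/def2-SVP in the gas phase, in free energy (low modes after Grimme, 1 M), above the complex of the two partners. The blind forecast of 14.0 kcal/mol for the barrier in free energy (low modes after Grimme, 1 M) above the complex of the two partners at ωB97M-V/def2-TZVP//B3LYP-D3(BJ)/def2-SVP in the gas phase lies 4.3 kcal/mol over the calculated value.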